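`CO[C:9](=[CH2:1])[CH-:3][N+:8](C)=[CH2:2]>>CO[C:9]1=[CH:3][N:8](C)[CH2:2][CH2:1]1`

`CC(C)(C)O[C:9](=[CH2:1])[CH-:3][N+:8](C)=[CH2:2]>>CC(C)(C)O[C:9]1=[CH:3][N:8](C)[CH2:2][CH2:1]1`

Read from left to right, both reactions drawn here are of one class: each is a 1,5-electrocyclisation of a C-vinyl azomethine ylide.

Both reactions start from the same open chain of five heavy atoms, running C1, C9, C3, N8, C2, with a methyl group on N8. C1 is a methylene end joined to C9 by a double bond. C3 carries one hydrogen and the formal negative charge. N8 carries the formal positive charge and is joined to C2, the second methylene end, by a double bond. In the methoxy member and the tert-butoxy member alike, the two chain ends join as the C2-C1 bond forms, and no bond breaks. In the same step, C9-C1 and N8-C2 each drop to a single bond, and C3-C9 rises to a double bond. The one group that is changed sits on C9 and is bound to it through oxygen: a methoxy group in the methoxy member, a tert-butoxy group in the tert-butoxy member. C9 is directly bonded to C1, one end of the new bond. Each product is a neutral five-membered ring with one nitrogen atom. The methyl group stays on N8, and the changed group stays on C9, now a doubly bonded ring carbon.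

The two barriers have the same kind of zero: the reactant at its lowest located minimum; which barrier is the lower is said only for gaps over 1.0 kcal/mol; the level and the medium stay the same throughout: B3LYP-D3(BJ)/def2-SVP, in the gas phase; no structure is optimised anew for the other kind of energy: geometries and harmonic frequencies are those of B3LYP-D3(BJ)/def2-SVP; for the free energies every molecule counts as an ideal gas at 1 atm and 298.15 K.

In electronic energy one finds a barrier of 13.2 kcal/mol for the methoxy member and of 10.1 kcal/mol for the tert-butoxy member; between the two lies a gap of 3.1 kcal/mol, the tert-butoxy member being the lower.

For the methoxy member the barrier in free energy is 14.3 kcal/mol, for the tert-butoxy member it is 10.4 kcal/mol, a gap of 3.9 kcal/mol with the tert-butoxy member as the lower.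

With the change of the kind of energy the methoxy member's barrier moves by +1.1 kcal/mol and the tert-butoxy member's by +0.3 kcal/mol; the gap between the two, counted as the tert-butoxy member's barrier less the methoxy member's, changes from -3.1 kcal/mol to -3.9 kcal/mol, by 0.8 kcal/mol.

Across 141 counted pairs of 99 reactions in this class, a gap moves by 0.3 kcal/mol in the median where a barrier moves by 0.3 kcal/mol (sizes alone), and by 0.5 kcal/mol or less in eight pairs of ten; of the 72 pairs whose gap is called in electronic energy, the order in free energy is the same in 69, the reverse in none and too close to call in 3; this pair is one of those counted.

Should a further pair of this class come up, the gap in electronic energy stands for the gap in free energy, give or take 0.5 kcal/mol in eight cases of ten; a barrier by itself moves by 0.3 kcal/mol in the median, no further than a gap (0.3 kcal/mol); how true the harmonic treatment is lies outside these numbers.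

For this pair the gap's move is 0.8 kcal/mol: beyond the 0.5 kcal/mol that covers eight cases of ten; the pair's order holds: the tert-butoxy member has the lower barrier in electronic energy and in free energy.

How often such an estimate holds was counted on some computed cases of the class; for further cases it may hold less often.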